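Start with the groups on the reacting atoms, and read them off the reaction as drawn: `CS[CH:3]=[C:7]=O.C1C[CH:4]=[CH:1]O1>>CS[C@@H:3]1[C:7](=O)[C@H:1]2OCC[C@@H:4]12`. As drawn, from left to right, this step is a [2+2] cycloaddition of a ketene with an alkene to a cyclobutanone.

What does the ketene `CS[CH:3]=[C:7]=O` carry? C3 holds one hydrogen and a sulfur atom, and that sulfur bears a methyl group. C7 is double-bonded to C3 and to the oxygen, and it carries no hydrogen. And the alkene `C1C[CH:4]=[CH:1]O1`? It is a five-membered ring of one oxygen and four carbons, with C1 and C4 as its two double-bonded carbons. C1 holds one hydrogen and the ring oxygen. C4 holds one hydrogen and a methylene group, and a further methylene group links that one to the oxygen. So each molecule has a heteroatom on one of its reacting carbons: sulfur on C3, oxygen on C1.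

Which bonds change? Two bonds form. C3-C4 is a new bond, joining the sulfur-bearing carbon of the ketene to the alkene carbon that has the methylene group. C7-C1 is the other new bond, joining the carbon that bears the ketene oxygen to the alkene carbon that has the ring oxygen. C3-C7 drops to a single bond, and C1-C4 drops to a single bond.

What is new in the product `CS[C@@H:3]1[C:7](=O)[C@H:1]2OCC[C@H:4]21`? A four-membered ring of C3, C4, C1 and C7, which shares C1-C4 with the five-membered ring. C7 is now its carbonyl carbon, and C3 bears the sulfur group and one hydrogen.

Barriers from the separated molecules, in electronic energy, in the gas phase, on geometries optimised at B3LYP-D3(BJ)/def2-SVP.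

This step's barrier is 24.9 kcal/mol at M06-2X/def2-TZVP and 25.9 kcal/mol at ωB97M-V/def2-TZVP: it moves by +1.0 kcal/mol.

Its class, 87 steps computed alike, has a median of +0.1 kcal/mol for that change, with eight of ten from -0.5 kcal/mol to +0.5 kcal/mol: this step lies over the upper end of that span.

A small median move, +0.1 kcal/mol: what counts on a next step of this class computed alike is the allowance, 0.6 kcal/mol around the barrier at M06-2X/def2-TZVP with the median added: it held in eight of ten or more of these steps.

This step's own sum, 25.0 kcal/mol, misses its barrier at ωB97M-V/def2-TZVP by 0.9 kcal/mol: more than the allowance; taken as it is, the barrier at M06-2X/def2-TZVP misses that at ωB97M-V/def2-TZVP by 1.0 kcal/mol; this step is itself among the 87 steps counted.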